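`COc1ccc([C:7]#[CH:6])cc1.C[S:2][OH:5]>>COc1ccc(/[CH:7]=[CH:6]/[S@:2](C)=[O:5])cc1`

`FC(F)(F)[C:7]#[CH:6].C[S:2][OH:5]>>C[S@@:2](/[CH:6]=[CH:7]/C(F)(F)F)=[O:5]`

The two reactions drawn here belong to one class: read from left to right, each is a syn addition of a sulfenic acid to an alkyne over five centres, giving the vinyl sulfoxide.

The one change between the two drawings is the group on C7. The 4-methoxyphenyl member carries a benzene ring there, with a methoxy group para to C7, and the trifluoromethyl member carries a carbon bearing three fluorines. Either way, the group sits directly on a reacting atom. The rest of the drawing is shared. Each alkyne is terminal: C6 bears one hydrogen and is triple-bonded to C7. The partner in both reactions is the same small sulfenic acid, with a methyl group on S2, S2 bonded to O5, and O5 bonded to H5. Two bonds form and one breaks, alike in both reactions: C7-H5 forms, C6-S2 forms, and O5-H5 breaks. The C7-C6 triple bond becomes a double bond, and so, as drawn, does the S2-O5 single bond. S2 keeps its methyl group and its bond to O5, which becomes the sulfoxide oxygen. Each product has one hydrogen on C6 and one on C7, with the sulfoxide sulfur on C6 and the varied group on C7, drawn trans across the double bond.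

Gaps of 1.0 kcal/mol or less are left uncalled; no structure is optimised anew for either level: the geometries are those of B3LYP-D3(BJ)/def2-SVP; the two barriers have the same kind of zero: the separated molecules; all barriers here are electronic energies in the gas phase.

At M06-2X/def2-TZVP the calculation gives 15.7 kcal/mol for the 4-methoxyphenyl member and 8.8 kcal/mol for the trifluoromethyl member, a gap of 6.9 kcal/mol with the trifluoromethyl member as the lower.

The barriers at ωB97M-V/def2-TZVP are 15.0 kcal/mol for the 4-methoxyphenyl member and 8.7 kcal/mol for the trifluoromethyl member; the gap is 6.3 kcal/mol, and the lower barrier is the trifluoromethyl member's.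

Between M06-2X/def2-TZVP and ωB97M-V/def2-TZVP the two barriers move by -0.7 kcal/mol (the 4-methoxyphenyl member) and -0.1 kcal/mol (the trifluoromethyl member): the gap (the trifluoromethyl member's barrier less the 4-methoxyphenyl member's) goes from -6.9 kcal/mol to -6.3 kcal/mol and so moves by 0.6 kcal/mol.

Taking the counted pairs of the class together, 217 pairs of 172 reactions, by size, the median move is 0.7 kcal/mol for a barrier and 0.2 kcal/mol for a gap, and eight gaps of ten move by 0.4 kcal/mol or less; the order that is called at M06-2X/def2-TZVP, in 104 pairs, stands at ωB97M-V/def2-TZVP in 95, is turned round in none and is too close to call in 9; this pair is one of those counted.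

With a further pair of the class in view, the estimate of the gap at ωB97M-V/def2-TZVP is the gap at M06-2X/def2-TZVP, to within 0.4 kcal/mol in eight cases of ten; a barrier by itself moves by 0.7 kcal/mol in the median, at least twice as far as a gap (0.2 kcal/mol); how true either level is lies outside these numbers.

The gap of this pair moves by 0.6 kcal/mol, which lies beyond the 0.4 kcal/mol that covers eight cases of ten; the order of the two holds, with the trifluoromethyl member the lower at M06-2X/def2-TZVP as at ωB97M-V/def2-TZVP.

How often such an estimate holds was counted on some computed cases of the class; for further cases it may hold less often.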